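The groups around the reacting atoms can be read off the drawing, `CC[C@H](C)[C@@H](NC1=CC(=O)C(NC(=O)c2ccccc2)=CC1=O)[C@:1](OC)([O-:5])[NH+:11]1CCCC1.c1cc[nH:4][c:7](=[O:6])c1>>CC[C@H](C)[C@@H](NC1=CC(=O)C(NC(=O)c2ccccc2)=CC1=O)[C@:1](OC)([OH:5])[N:11]1CCCC1.c1cc[n:4][c:7]([OH:6])c1`. In the substrate C1 carries four groups: the methoxy group, the negatively charged oxygen O5, the positively charged nitrogen N11 of a pyrrolidine ring, and a carbon that bears a sec-butyl group and the amine nitrogen on the quinone ring. N11 also carries H11, so the negative and the positive charge stand on two atoms joined to the same carbon. In the pyridone N4 carries H4, and its neighbour C7 carries O6 as a carbonyl oxygen. Two bonds form, O5-H4 and H11-O6, and two break, N11-H11 and N4-H4. On the right of the drawing, O5 is a hydroxyl oxygen on C1, N11 is a neutral amine nitrogen, and O6 with H11 is a hydroxyl group on the pyridine ring.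

The step is a proton relay through 2-pyridone which converts a zwitterionic tetrahedral adduct into the neutral one.

What would one guess from these structures? The forecaster reasoned that the charges, on atoms joined to the same carbon, would be very poorly stabilised, and it expected neutralising them to give a low barrier. The forecaster assumed a tightly bound reactant. Both protons should begin partly activated, and little movement of the heavy atoms should be needed. The forecaster judged O5 to be the strongest base present and N4-H4 to be a fairly acidic bond. It expected a clear stretch of N4-H4 at the transition state. The forecaster expected only a moderate stretch of N11-H11, because O6 should become strongly basic only once N4 had lost its proton.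

Now the geometries. In the reactant the computation yields N11-H11 at 1.04 Å at the reactant end and an N4-H4 distance of 1.05 Å at the path's reactant end. The computed saddle point has lengths of 1.16 Å for O5-H4 and 1.51 Å for H11-O6 and 1.09 Å for N11-H11 and 1.34 Å for N4-H4 in the transition structure. On the N11 side, the guess of 1.17 Å for N11-H11 lay 0.08 Å too long. The forecast of 1.30 Å for N4-H4 turned out 0.04 Å too short. The product side has an O5-H4 separation of 0.99 Å at the path's product end and an H11-O6 distance of 1.00 Å at the product end of the path.

What do the bonds themselves look like at the transition state? GFN2-xTB supplied the bond orders, of Wiberg's kind. The two bonds to H4 show an O5-H4 bond order of 0.50 in the transition structure and an N4-H4 bond order of 0.36. The two bonds to H11 show an N11-H11 bond order of 0.71 and an H11-O6 bond order of 0.18. The carbon-oxygen bonds next to these protons come in with a C1-O5 bond order of 1.13 and an O6-C7 bond order of 1.38.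

That leaves the energy. OrbMol v2 (a neural network potential) provided both energies and geometries. Gas-phase electronic energy is meant, counted from the path's first minimum, unless noted; at the start of the path the molecules form one complex. How high is the climb? The calculation finds a 4.0 kcal/mol barrier. The blind forecast of 3.0 kcal/mol for the barrier proved 1.0 kcal/mol too low. The step closes with a reaction energy of -2.0 kcal/mol from the first minimum to the last, with the products still together as one complex. A single starting conformer lies behind the barrier. The potential stands in for ωB97M-V with def2-TZVPD. The energy of the saddle point was lowered by three tenths of a kcal/mol, to agree with DFT on related steps.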